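Question: how does `C=CO[C@H](C=C)OCC` rearrange to `CCO/C=C/CCC=O` through the boat-shaped ring of six reacting atoms, where on the path does the transition state lie, and how high is the barrier?

Start from the structures as drawn, `CCO[C@H:5]([O:1][CH:2]=[CH2:8])[CH:4]=[CH2:6]>>CCO/[CH:5]=[CH:4]/[CH2:6][CH2:8][CH:2]=[O:1]`. C5 is a carbon that carries four different things: a hydrogen, an ethoxy group, the oxygen O1, and the vinyl group made of C4 and C6. O1 in turn is bonded to a second vinyl group, C2 and C8. The atoms O1, C2, C8, C6, C4 and C5 can therefore be joined into a ring if the two vinyl termini meet. In the step C8-C6 forms and O1-C5 breaks. C2-O1 rises to a double bond, which gives the aldehyde, and C5-C4 rises to a double bond, which gives the enol ether that still holds the ethoxy group. C8-C2 drops to a single bond, and C4-C6 drops to a single bond.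

From these structures alone a forecaster expected one transition state and no intermediate on the way. The forecaster reasoned that the ethoxy group on C5 would support positive character at C5 as O1-C5 stretches, so that the breaking bond should run ahead of the forming bond. It reasoned that the same group should bring the barrier down, while the boat arrangement should cost something over a chair. The forecaster judged the product to be the more stable side, and from that and the stretched geometry it pictured it expected a central transition state.

Now follow the path. Two conventions are needed for this: charges are IAO charges and bond orders are Wiberg bond orders in the IAO basis, and energies are given in electronic energy at B3LYP-D3(BJ)/def2-SVP in the gas phase, unless something else is named, and a barrier is counted from the minimum at the reactant end of the path.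

Look at the two termini C8 and C6 and at the acetal bond at the start of the stretch: at 2% of the stretch of the path in which the bonds change the electronic energy at B3LYP-D3(BJ)/def2-SVP in the gas phase is 13.1 kcal/mol above the minimum at the reactant end of the path, with C8-C6 at 2.91 Å (bond order 0.02), O1-C5 at 1.53 Å (0.80).

The next thing to look at is the top of the profile, with the same two bonds. There, at 42% of that stretch the energy is 24.8 kcal/mol, with C8-C6 at 2.56 Å (bond order 0.23), O1-C5 at 2.08 Å (0.28). This point is the saddle point, and the climb to it is a barrier in electronic energy above the minimum at the reactant end of the path at B3LYP-D3(BJ)/def2-SVP in the gas phase that comes to 24.8 kcal/mol. On the same geometries a second level gives a barrier in electronic energy above the minimum at the reactant end of the path at ωB97M-V/def2-TZVP//B3LYP-D3(BJ)/def2-SVP in the gas phase that comes to 32.0 kcal/mol.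

What remains is to set the forecast against the calculation. On the height of the climb, the blind forecast of 27.0 kcal/mol for the barrier in electronic energy above the minimum at the reactant end of the path at B3LYP-D3(BJ)/def2-SVP in the gas phase came out 2.2 kcal/mol too high. The blind forecast that O1-C5 would change before C8-C6 along the path holds: along the path C8-C6 lags behind O1-C5. As for where the saddle point lies, the forecast that the transition state would be central holds: judged by how far the bond changes have come, the transition state is central. Concerning the form of the profile: the forecast that the path would run in one stage holds: the path has a single stage.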